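Look at which groups sit on the reacting atoms in this reaction: `O=[N+]([O-])c1ccc([C:4]#[N+:5][CH2-:8])cc1.FC(F)(F)[C:2]#[CH:7]>>O=[N+]([O-])c1ccc([C:4]2=[N:5][CH2:8][C:2](C(F)(F)F)=[CH:7]2)cc1`. The step drawn here, read from left to right, is a 1,3-dipolar cycloaddition of a nitrile ylide to an alkyne. What does the ylide carry? C4 bears a phenyl ring with a nitro group para to the point of attachment, and C4 is triply bonded to N5, which has a formal positive charge. N5 is singly bonded to C8, a methylene end with two hydrogens and a formal negative charge. You can read C4 and C8 as the two ends of the ylide, with N5 in the middle. And what does the alkyne carry? C2 bears a trifluoromethyl group, C7 bears one hydrogen, and a triple bond joins the two. Which ends meet? Follow the labels and you find the pairing: C4 bonds to C7, and C8 bonds to C2. Two bonds form, C4-C7 and C8-C2. C4-N5 drops to a double bond, and C7-C2 drops to a double bond. What is new in the product, `O=[N+]([O-])c1ccc([C:4]2=[N:5][CH2:8][C:2](C(F)(F)F)=[CH:7]2)cc1`? You see a five-membered ring, closed by those two new bonds, and the formal charges on N5 and C8 are gone. C8 is now a ring methylene bonded to C2, which bears the trifluoromethyl group, and C7 is a ring carbon with its hydrogen, bonded to C4, which bears the aryl ring. Barriers from the complex of the two partners, in electronic energy, in the gas phase, on geometries optimised at B3LYP-D3(BJ)/def2-SVP. Between B3LYP-D3(BJ)/def2-SVP and ωB97M-V/def2-TZVP this step's barrier moves by +1.5 kcal/mol: from 4.7 kcal/mol to 6.2 kcal/mol. Eight of ten of the 42 steps of its class computed alike show a move between +0.4 kcal/mol and +1.8 kcal/mol, with a median of +1.2 kcal/mol: this step lies inside that span. For a next step computed alike expect the barrier at ωB97M-V/def2-TZVP within 0.8 kcal/mol of its barrier at B3LYP-D3(BJ)/def2-SVP plus the class's median: in the class itself that held for eight of ten or more of the steps. If nothing is added, this step's barrier at B3LYP-D3(BJ)/def2-SVP is 1.5 kcal/mol off the one at ωB97M-V/def2-TZVP; once the median is added the distance is 0.3 kcal/mol (the sum: 5.9 kcal/mol): within the allowance. The 42 steps counted include this step.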